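Start with the two molecules as drawn. In `C/[N+:4]([O-:7])=[CH:3]/c1cccc(Cl)c1` the nitrogen N4 carries a methyl group and the oxygen O7, and the formal positive charge on N4 stands beside the formal negative charge on O7. N4 is double-bonded to C3, and C3 bears one hydrogen and a phenyl ring with a chlorine in the meta position. O7 has no other substituent. In `CC[C:6]#[CH:1]` the triple bond joins C1, the terminal carbon with its hydrogen, to C6, which bears an ethyl group. So each partner has two reacting ends, and one end of each is substituted: the aryl-bearing C3 on one side, the ethyl-bearing C6 on the other.

Which atoms can join? The ends of the three-atom unit C3, N4, O7 can meet the alkyne in two orientations, and each orientation is one path. On the substituted carbon at oxygen path, `C/[N+:4]([O-:7])=[CH:3]/c1cccc(Cl)c1.CC[C:6]#[CH:1]>>CC[C:6]1=[CH:1][C@@H:3](c2cccc(Cl)c2)[N:4](C)[O:7]1`, C3-C1 forms and O7-C6 forms. On the substituted carbon at carbon path, `C/[N+:4]([O-:7])=[CH:3]/c1cccc(Cl)c1.CC[C:6]#[CH:1]>>CC[C:6]1=[CH:1][O:7][N:4](C)[C@@H:3]1c1cccc(Cl)c1`, C3-C6 forms and O7-C1 forms. Each product holds a five-membered ring. In each, C3-N4 drops to a single bond and C1-C6 drops from a triple to a double bond. The products differ in where the ethyl-bearing carbon sits: beside O7 in `CC[C:6]1=[CH:1][C@@H:3](c2cccc(Cl)c2)[N:4](C)[O:7]1`, beside C3 in `CCC1=CON(C)[C@@H]1c1cccc(Cl)c1`.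

What would one expect from these structures alone? The forecaster reasoned that unsubstituted O7 would be the most open end of the dipole. It expected that C6 would reach O7 while the bare C1 would reach C3, with the two substituents spread over the two forming bonds. The forecaster thought that the ethyl group and the aryl ring would repel each other at the forming carbon-carbon bond of the other path. The forecaster argued that the ethyl group would push electron density toward C1. That should make C1 the better nucleophilic end for the electrophilic C3, and a partial positive charge at C6 should draw support from the ethyl group. The forecaster expected that the substituted carbon at oxygen path would have the lower barrier, and it guessed a size for the gap.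

Here the level is ωB97M-V/def2-TZVP//B3LYP-D3(BJ)/def2-SVP in the gas phase, energies are told in electronic energy and a barrier is measured from the separated molecules, save where something else is named. On the ordering of the two paths, the blind forecast that the substituted carbon at oxygen path would have the lower barrier holds: the barrier in electronic energy above the separated molecules at ωB97M-V/def2-TZVP//B3LYP-D3(BJ)/def2-SVP in the gas phase on the substituted carbon at carbon path, 16.5 kcal/mol, is higher than that on the substituted carbon at oxygen path, 14.8 kcal/mol. The blind forecast of 2.0 kcal/mol for the gap by which the substituted carbon at oxygen path would lie below the other, both barriers taken in electronic energy above the separated molecules at ωB97M-V/def2-TZVP//B3LYP-D3(BJ)/def2-SVP in the gas phase, came out 0.3 kcal/mol too large, which counts as a hit.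

How far have the new bonds come when each path reaches its transition state? Bond orders are Wiberg bond orders in the IAO basis, at B3LYP-D3(BJ)/def2-SVP. C3-C1 has covered 35% of the way to its product bond order at the transition state of the substituted carbon at oxygen path, and O7-C6 has covered 30% of the way to its product bond order. In the other orientation, C3-C6 has covered 33% of the way to its product bond order at the transition state of the substituted carbon at carbon path, and O7-C1 has covered 33% of the way to its product bond order. O7-C1 and C3-C6 are about equally far along at the transition state of the substituted carbon at carbon path.

How do the two paths stand in energy? The substituted carbon at oxygen path is favoured over the substituted carbon at carbon path, of the paths computed. In figures, the barrier in electronic energy above the separated molecules at ωB97M-V/def2-TZVP//B3LYP-D3(BJ)/def2-SVP in the gas phase of the substituted carbon at carbon path lies 1.7 kcal/mol above that of the substituted carbon at oxygen path.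

What sets the two transition states apart? Over both forming bonds of each path, the mean share of their change in bond order that the two forming bonds have made at the transition state of the substituted carbon at oxygen path, 32%, and that at the transition state of the substituted carbon at carbon path, 33%, are about the same. The transition state is early in both paths. The balance between the two forming bonds has its own number: the synchronicity at the transition state of the substituted carbon at carbon path, 1.00, is larger than that at the transition state of the substituted carbon at oxygen path, 0.92.

What do the two rings come to, once they are formed? Between the two products, the reaction energy in electronic energy between the separate, relaxed molecules of the two sides at ωB97M-V/def2-TZVP//B3LYP-D3(BJ)/def2-SVP in the gas phase on the substituted carbon at oxygen path, -48.6 kcal/mol, is lower than that on the substituted carbon at carbon path, -45.8 kcal/mol.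

With the method behind the geometries, the barrier in electronic energy above the separated molecules at B3LYP-D3(BJ)/def2-SVP in the gas phase on the substituted carbon at oxygen path, 10.9 kcal/mol, is lower than that on the substituted carbon at carbon path, 12.2 kcal/mol.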